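`CCC(=O)[N-:6][N+:5](C)=[CH2:1].CO[CH:3]=[CH2:9]>>CCC(=O)[N:6]1[N:5](C)[CH2:1][C@@H:3](OC)[CH2:9]1`

`CCC(=O)[N-:6][N+:5](C)=[CH2:1].C[Se][CH:3]=[CH2:9]>>CCC(=O)[N:6]1[N:5](C)[CH2:1][C@H:3]([Se]C)[CH2:9]1`

Each of the two reactions drawn here, read from left to right, is a 1,3-dipolar cycloaddition of an azomethine imine to an alkene.

The single change between the two structures is the group on C3: a methoxy group, bound through oxygen, in the methoxy member, and a methylseleno group, bound through selenium, in the methylseleno member. The azomethine imine is the same molecule in both. Its chain runs from the methylene carbon C1 through N5, which carries a methyl group and the formal positive charge, to N6, which carries a propanoyl group and the formal negative charge. The alkene in each member has a double bond between C3 and the terminal methylene carbon C9. In both reactions two bonds form, C1-C3 and N6-C9. C1-N5 drops to a single bond, and so does C3-C9; no bond breaks as drawn. The changed group therefore stands directly on a reacting atom, as C3 gains the bond to C1. Each product is a saturated five-membered ring of N6, N5, C1, C3 and C9, in which the two nitrogens are neighbours, with the methyl group on N5, the propanoyl group on N6 and the member's own group on C3.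

A barrier means, for both members, the height above the separated molecules; each structure is the one optimised at B3LYP-D3(BJ)/def2-SVP, whatever the level of its energy; no lower barrier is named where the two lie within 1.0 kcal/mol; the numbers compared are electronic energies in the gas phase.

For the methoxy member the barrier at B3LYP/def2-SVP is 19.9 kcal/mol, for the methylseleno member it is 15.3 kcal/mol: the methylseleno member has the lower barrier, by 4.6 kcal/mol.

The barriers at B3LYP-D3(BJ)/def2-SVP are 11.2 kcal/mol for the methoxy member and 5.8 kcal/mol for the methylseleno member; the gap is 5.4 kcal/mol, and the lower barrier is the methylseleno member's.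

From B3LYP/def2-SVP to B3LYP-D3(BJ)/def2-SVP the methoxy member's barrier moves by -8.7 kcal/mol and the methylseleno member's by -9.5 kcal/mol; the methylseleno member's barrier less the methoxy member's makes a gap of -4.6 kcal/mol before the change and of -5.4 kcal/mol after, a move of 0.8 kcal/mol.

Across 66 counted pairs of 96 reactions in this class, by size, the median move is 9.3 kcal/mol for a barrier and 0.7 kcal/mol for a gap, and eight gaps of ten move by 1.3 kcal/mol or less; among the 42 pairs with a called gap at B3LYP/def2-SVP the order is the same at B3LYP-D3(BJ)/def2-SVP for 34, the other way round for none and too close to call for 8; the count takes in this pair too.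

As for a further pair of this class, carry the gap over from B3LYP/def2-SVP to B3LYP-D3(BJ)/def2-SVP unchanged and allow 1.3 kcal/mol, which covers eight cases of ten; a single barrier is another matter: its median move, 9.3 kcal/mol, is at least twice the gap's, 0.7 kcal/mol; how true either level is lies outside these numbers.

This pair's own move of the gap, 0.8 kcal/mol, lies within the 1.3 kcal/mol that covers eight cases of ten; the methylseleno member has the lower barrier at B3LYP/def2-SVP and at B3LYP-D3(BJ)/def2-SVP alike: the order holds.

How often such an estimate holds was counted on some computed cases of the class; for further cases it may hold less often.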